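How high is the barrier of this step, and how far does that barrier depend on the way the calculation is done?

Let us begin with the groups around the reacting atoms, in the reaction as drawn: `N#C[CH2:4][N+:6]#[C-:7]>>N#C[CH2:4][C:7]#[N:6]`. The methylene carbon C4 carries two hydrogens and a cyano group, and its remaining bond goes to N6. As drawn, from left to right, this step is a rearrangement of an isocyanide to a nitrile.

Take the reactant slowly. N6 is bonded to C4 and to the terminal carbon C7, and a triple bond joins N6 and C7. N6 carries a formal positive charge and C7 a formal negative charge. C7 bears no hydrogen and no substituent, and N6 bears nothing beyond its two carbon neighbours. The cyano group on C4 has no labelled atoms, and it stands unchanged on both sides of the arrow. The atoms on the left of the arrow are the same as those on the right, so nothing enters or leaves and one molecule gives one molecule.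

Now look at the bonds that change. There are two of them, and both involve C4. The bond C4-N6 breaks, and the bond C4-C7 forms. The triple bond between the labelled nitrogen and carbon appears on both sides of the arrow, so this pair of atoms stays linked as drawn, and it is C4 that changes its partner within the pair.

The product has the new bond C4-C7: C4 now bears two hydrogens and two cyano groups, N6 is the terminal nitrogen of the new cyano group, and the formal charges on N6 and C7 are gone.

Counted from the reactant at its lowest located minimum: electronic energies, gas phase, geometries from B3LYP-D3(BJ)/def2-SVP throughout. From B3LYP/def2-SVP to B3LYP-D3(BJ)/def2-SVP this step's barrier goes from 43.1 kcal/mol to 43.0 kcal/mol: by -0.1 kcal/mol. For that change the class's median is +0.2 kcal/mol over 192 steps computed alike; eight of ten lie between -0.1 kcal/mol and +0.4 kcal/mol; this step lies at the lower edge of that span. Between B3LYP/def2-SVP and B3LYP-D3(BJ)/def2-SVP the class's median move is small, +0.2 kcal/mol: on a next step of this class computed alike it is the allowance that counts: 0.3 kcal/mol around the barrier at B3LYP/def2-SVP with the median added, as in eight of ten or more of these steps. Tried on this step: 43.3 kcal/mol expected, 43.0 kcal/mol found at B3LYP-D3(BJ)/def2-SVP: off by 0.3 kcal/mol, inside the allowance.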